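The reaction `CC(=O)/[CH:1]=[S+:3]/[O-:9].CC(C)(C)[C:2]#[CH:8]>>CC(=O)[C@@H:1]1[S:3][O:9][CH:8]=[C:2]1C(C)(C)C` asks for two new bonds, C1-C2 and O9-C8. Nothing is drawn as breaking outright: C1-S3 drops to a single bond, and C2-C8 goes from a triple to a double bond. The partner that brings C1, S3 and O9 is `CC(=O)/[CH:1]=[S+:3]/[O-:9]`, with a carbonyl group on C1. The product `CC(=O)[C@@H:1]1[S:3][O:9][CH:8]=[C:2]1C(C)(C)C` is a five-membered ring built from C1, C2, C8, O9 and S3.

Now the one change. In `[CH:8]#[C:2]C(C)(C)C`, C2 carries a tert-butyl group; in `[CH:8]#[C:2]CC(=O)OC`, C2 carries a (methoxycarbonyl)methyl group. The other partner stays as it was. The varied group sits directly on an atom that gains a bond, at one end of C1-C2, while C8 carries only a hydrogen in both members.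

How high is the barrier in each member? With the group right on C2, does C1-C2 come further than O9-C8 at the transition state? Where does each step end?

For the energies, unless something else is named, an energy here is an electronic energy at ωB97M-V/def2-TZVP on geometries from B3LYP-D3(BJ)/def2-SVP in the gas phase and a barrier is counted from the separated molecules. Going from the (methoxycarbonyl)methyl member to the tert-butyl member raises the barrier in electronic energy above the separated molecules at ωB97M-V/def2-TZVP//B3LYP-D3(BJ)/def2-SVP in the gas phase by 5.4 kcal/mol, from 18.4 kcal/mol to 23.8 kcal/mol.

Next come the two transition states. Each has its reacting atoms in a ring of five atoms, with the carbonyl group on C1 s-trans. For reading the bonds, the bond orders are of Wiberg's kind, in the IAO basis and the charges are IAO charges, at B3LYP-D3(BJ)/def2-SVP. C1-C2 is the bond at the changed carbon, and the question there is its progress against O9-C8. At the transition state of the (methoxycarbonyl)methyl member, O9-C8 and C1-C2 are about equally far along, and O9-C8 and C1-C2 are about equally far along at the transition state of the tert-butyl member. Along the path, the transition state is early in both members.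

Set side by side, the two members are about the same in the share of its change in bond order that C1-C2 has made, the share of its change in bond order that O9-C8 has made, the charge on C1, the charge on O9, the charge on C2 and the charge on C8, all at the transition state.

At the far end of the path stand the two ring products, and for them the reaction energy in electronic energy between the separate, relaxed molecules of the two sides at ωB97M-V/def2-TZVP//B3LYP-D3(BJ)/def2-SVP in the gas phase for the (methoxycarbonyl)methyl member, -55.5 kcal/mol, is lower than that for the tert-butyl member, -51.7 kcal/mol.

The pair of barriers can also be read with the method used for the geometries: the barrier in electronic energy above the separated molecules at B3LYP-D3(BJ)/def2-SVP in the gas phase for the tert-butyl member, 12.4 kcal/mol, is higher than that for the (methoxycarbonyl)methyl member, 6.8 kcal/mol.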